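Which bonds have to be made, and which broken, in `[CH:3]#[N+:2][CH2-:7].C/[N:9]=[CH:5]/CC(F)(F)F>>C[N:9]1[CH2:7][N:2]=[CH:3][C@@H:5]1CC(F)(F)F`?

The step drawn here, read from left to right, is a 1,3-dipolar cycloaddition of a nitrile ylide to an imine.

Two bonds form: C3-C5 and C7-N9. Each joins an atom of one reactant to an atom of the other. No bond breaks outright as drawn.

What does the nitrile ylide bring to the step? It has its formal positive charge on N2 and its formal negative charge on C7, a methylene end. Its other end, C3, carries one hydrogen and a triple bond to N2.

What does the imine bring? It is a neutral molecule with C5-N9 as its double bond. N9 carries a methyl group, and C5 carries a hydrogen and a trifluoroethyl group.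

What stands on the product side? There is one neutral molecule, a five-membered ring of three carbons and two nitrogens. C5-N9 drops to a single bond. The triple bond of the ylide is drawn there as a double bond, between the same atoms, N2 and C3. The formal charges on N2 and C7 are gone. C5 is drawn as a stereocentre, in one configuration.

A reaction energy here is the product side's energy less the reactant side's, taken between the separate, relaxed molecules of the two sides; the level is B3LYP-D3(BJ)/def2-SVP in the gas phase, for geometries and harmonic frequencies too; the class is one in which two molecules become one. A correction of +6.3 kcal/mol leads from this step's reaction energy of -61.6 kcal/mol in electronic energy to -55.3 kcal/mol with zero-point energy. The correction is a change in zero-point energy, the energy that every vibration keeps even at absolute zero: one molecule made from two has more vibrations than the two had together. Whatever the class, over 22,029 computed steps in which two molecules become one, the largest with 28 non-hydrogen atoms, the correction has a median of +4.5 kcal/mol, and four in five lie between +3.4 kcal/mol and +5.6 kcal/mol; for a similar step of a class not counted here: add 4.5 kcal/mol to its electronic reaction energy; margin 1.1 kcal/mol. That margin comes from the classes counted, most of them cycloadditions, and holds less often outside them. In this one class 45 steps are counted: median correction +5.9 kcal/mol, four fifths of them between +5.7 kcal/mol and +6.5 kcal/mol; this step lies inside that range. The finer rule puts the reaction energy with zero-point energy of a further step of the class at its electronic reaction energy plus 5.9 kcal/mol, margin 0.6 kcal/mol, that range's farthest reach from its median; what the margin covers is the correction's spread, not the error of a reaction energy. On this step the coarser rule gives -57.1 kcal/mol against -55.3 kcal/mol computed: 1.8 kcal/mol apart, outside the coarser rule's margin of 1.1 kcal/mol. By the class's rule the estimate is -61.6 kcal/mol plus 5.9 kcal/mol, or -55.7 kcal/mol: a gap of 0.4 kcal/mol to the computed -55.3 kcal/mol, inside that rule's margin of 0.6 kcal/mol; here the class's rule comes nearer.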